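`CC[C:2]#[N+:1][N-:7]C.CO[C:9]#[CH:4]`

Student: When these two molecules join into the pyrazole, where along the way does the top of the hill lie, and what do the two new bonds look like there?

Tutor: Start with the ring of five atoms in which everything happens: C2, N1, N7, C9 and C4. Three of them come from `CC[C:2]#[N+:1][N-:7]C`, where C2 carries an ethyl group, N1 bears the formal positive charge, and N7 bears the formal negative charge and a methyl group. The other two come from the alkyne `CO[C:9]#[CH:4]`, where C9 carries the methoxy group and C4 carries a hydrogen. The product is `CC[c:2]1[n:1][n:7](C)[c:9](OC)[cH:4]1`, a five-membered ring as drawn.

Now read off what has to happen. C2-C4 forms, joining the ethyl-bearing carbon to the unsubstituted alkyne carbon. N7-C9 forms, joining the methylated nitrogen to the methoxy-bearing carbon. These are the two new bonds, and with them the ring is closed. Inside each partner the multiple bonds give way: C2-N1 is drawn triple at the start, and so is C4-C9, and neither is drawn triple in the product.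

That leaves your questions, and one further one. Where on the path does the transition state sit? How long are C2-C4 and N7-C9 there, and how do the two compare? And does the path pass through any resting place between the reactants and the ring?

Two conventions come next, each said once. For the bonds, the charges are IAO charges and the bond orders are of Wiberg's kind, in the IAO basis. For the energies, unless something else is named, an energy here is an electronic energy at B3LYP-D3(BJ)/def2-SVP in the gas phase, and a barrier is counted from the complex of the two partners.

On the resting place, the path runs in one stage. Now walk along it from the reactant end and look at the two gaps that have to close. On its location, the transition state lies at 17% of the stretch of the path in which the bonds change. The point to inspect is this one: 17% into the stretch of the path in which the bonds change, the electronic energy at B3LYP-D3(BJ)/def2-SVP in the gas phase stands at 9.9 kcal/mol above the complex of the two partners; C2-C4 is 2.37 Å long (bond order 0.21), N7-C9 is 2.48 Å long (0.16). How do the two new bonds compare at that point? In the calculation, C2-C4 and N7-C9 are about equally far along at the transition state. As for the character of the saddle point, judged by how far the bond changes have come, the transition state is early.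

So how high is the hill? The path's own top corresponds to a barrier in electronic energy above the complex of the two partners at B3LYP-D3(BJ)/def2-SVP in the gas phase that comes to 9.9 kcal/mol. A single-point energy on the same geometries yields a barrier in electronic energy above the complex of the two partners at ωB97M-V/def2-TZVP//B3LYP-D3(BJ)/def2-SVP in the gas phase that comes to 11.9 kcal/mol.

Beyond the top, keep watching the same two distances and ask where each bond passes the midpoint of its change. For the carbon-carbon bond, C2-C4 reaches half of its change at 43% of the stretch of the path in which the bonds change. For the nitrogen-carbon bond, N7-C9 reaches half of its change at 53% of that stretch.

Finally, move toward the product end and look again at the two new bonds and at the energy: 74% into the stretch of the path in which the bonds change, the electronic energy at B3LYP-D3(BJ)/def2-SVP in the gas phase stands at 59.7 kcal/mol below the complex of the two partners; C2-C4 is 1.63 Å long (bond order 1.04), N7-C9 is 1.74 Å long (0.87).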